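As drawn in `COC(=O)[N:3]=[N+:8]=[N-:9].COC[C:2](C)=[CH2:6]>>COC[C@:2]1(C)[N:9]=[N:8][N:3](C(=O)OC)[CH2:6]1`, an ester group sits on N3 at one end of the azide, N9 stands unsubstituted at the other end, and N8 lies between them. On the alkene, C2 bears a methyl group and a methoxymethyl group, while C6 is a methylene end. The ether oxygen is separated from C2 by one carbon. The product is drawn with a ring of five atoms. Two bonds form, N3-C6 and N9-C2. C6-C2 drops to a single bond, and N3-N8 drops to a single bond. The step drawn here, read from left to right, is a 1,3-dipolar cycloaddition of an azide to an alkene.

The forecaster reasoned that the ester group would draw electron density from the azide. The forecaster judged the alkene to be weakly activated since the ether oxygen cannot conjugate. It reasoned that the ester group would therefore help only to a limited extent. The forecaster expected the two groups on C2 to raise the barrier against a terminal monosubstituted alkene. For the energy of the whole step, a carbon-carbon pi bond and one nitrogen-nitrogen pi bond should give way to two new sigma bonds. The forecaster expected clear exothermicity on those grounds. It reasoned that closing the ring and losing the stabilisation of the azide would trim that gain.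

The setting, unless another is named: electronic energy, ωB97M-V/def2-TZVP//B3LYP-D3(BJ)/def2-SVP, the gas phase, with a barrier measured from the separated molecules. Here the calculation finds a 22.1 kcal/mol barrier in electronic energy above the separated molecules at ωB97M-V/def2-TZVP//B3LYP-D3(BJ)/def2-SVP in the gas phase. On the height of this saddle point, the blind forecast of 22.0 kcal/mol for the barrier in electronic energy above the separated molecules at ωB97M-V/def2-TZVP//B3LYP-D3(BJ)/def2-SVP in the gas phase lies 0.1 kcal/mol under the calculated value and counts as a hit.

Zero-point energy is the vibrational energy that a molecule retains even in its lowest vibrational state. With that term included, the saddle point lies at a 22.9 kcal/mol barrier in electronic energy with zero-point energy above the separated molecules at ωB97M-V/def2-TZVP//B3LYP-D3(BJ)/def2-SVP in the gas phase. Enthalpy brings a 22.6 kcal/mol barrier in enthalpy above the separated molecules at ωB97M-V/def2-TZVP//B3LYP-D3(BJ)/def2-SVP in the gas phase. Free energy brings a 34.7 kcal/mol barrier in free energy (harmonic, 1 atm) above the separated molecules at ωB97M-V/def2-TZVP//B3LYP-D3(BJ)/def2-SVP in the gas phase. Treating the low modes after Grimme yields a 36.0 kcal/mol barrier in free energy (low modes after Grimme, 1 atm) above the separated molecules at ωB97M-V/def2-TZVP//B3LYP-D3(BJ)/def2-SVP in the gas phase. The choice of standard state comes next, with a 32.8 kcal/mol barrier in free energy (harmonic, 1 M) above the separated molecules at ωB97M-V/def2-TZVP//B3LYP-D3(BJ)/def2-SVP in the gas phase. Its counterpart for the low modes is a 34.1 kcal/mol barrier in free energy (low modes after Grimme, 1 M) above the separated molecules at ωB97M-V/def2-TZVP//B3LYP-D3(BJ)/def2-SVP in the gas phase.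

Turning to the level of theory, one set of structures, the saddle point and the minima on both sides as optimised at B3LYP-D3(BJ)/def2-SVP, gives a barrier in electronic energy above the separated molecules in the gas phase of 14.8 kcal/mol at B3LYP-D3(BJ)/def2-SVP, 20.2 kcal/mol at B3LYP/6-31G(d), 18.7 kcal/mol at B3LYP-D3(BJ)/def2-TZVP and 22.1 kcal/mol at ωB97M-V/def2-TZVP. Measured against the level of the geometry, in electronic energy in the gas phase, the change from B3LYP-D3(BJ)/def2-SVP to B3LYP/6-31G(d)//B3LYP-D3(BJ)/def2-SVP raises the barrier, counted from the separated molecules, by 5.4 kcal/mol. For the larger basis, in electronic energy in the gas phase, the change from B3LYP-D3(BJ)/def2-SVP to B3LYP-D3(BJ)/def2-TZVP//B3LYP-D3(BJ)/def2-SVP raises the barrier, counted from the separated molecules, by 3.9 kcal/mol.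

Continuum media come last. Going from the gas phase to a conductor-like polarizable continuum model of acetonitrile at B3LYP-D3(BJ)/def2-SVP, in electronic energy, moves the barrier, counted from the separated molecules, by 0.6 kcal/mol: the two values count as about the same. With the other model of that medium, going from the gas phase to the SMD (solvation model based on density) continuum model of acetonitrile at B3LYP-D3(BJ)/def2-SVP, in electronic energy, lowers the barrier, counted from the separated molecules, by 1.2 kcal/mol. Going from the gas phase to a conductor-like polarizable continuum model of toluene at B3LYP-D3(BJ)/def2-SVP, in electronic energy, moves the barrier, counted from the separated molecules, by 0.4 kcal/mol: the two values count as about the same. In the remaining case, going from the gas phase to the SMD (solvation model based on density) continuum model of toluene at B3LYP-D3(BJ)/def2-SVP, in electronic energy, lowers the barrier, counted from the separated molecules, by 1.4 kcal/mol.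

The step leads to the ring as drawn. The smaller basis gives a reaction energy that comes to -24.1 kcal/mol in electronic energy between the minima at the two ends of the path at B3LYP-D3(BJ)/def2-SVP in the gas phase. The path ends with a reaction energy that comes to -28.5 kcal/mol in electronic energy between the minima at the two ends of the path at ωB97M-V/def2-TZVP//B3LYP-D3(BJ)/def2-SVP in the gas phase. The step also has a reaction energy that comes to -33.2 kcal/mol in electronic energy between the separate, relaxed molecules of the two sides at ωB97M-V/def2-TZVP//B3LYP-D3(BJ)/def2-SVP in the gas phase. The blind forecast of -26.0 kcal/mol for the reaction energy in electronic energy between the separate, relaxed molecules of the two sides at ωB97M-V/def2-TZVP//B3LYP-D3(BJ)/def2-SVP in the gas phase lies 7.2 kcal/mol over the calculated value.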